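`O=[c:2]1[o:8][c:6](-c2ccccc2Cl)[n:3][s:7]1>>O=[C:2]=[O:8].Clc1ccccc1[C:6]#[N+:3][S-:7]`

`COC[c:6]1[n:3][s:7][c:2](=O)[o:8]1>>COC[C:6]#[N+:3][S-:7].O=[C:2]=[O:8]`

The two reactions drawn here belong to one class: read from left to right, each is a loss of carbon dioxide from a 1,3,4-oxathiazol-2-one to a nitrile sulfide.

In the 2-chlorophenyl member and the methoxymethyl member alike, the reactant holds the same five-membered ring, built from one sulfur, one nitrogen, one oxygen and two carbons. C2 carries an exocyclic oxygen and is bonded to S7 and O8. O8 is also bonded to C6, C6 to N3, and N3 to S7, which closes the ring. In both reactions the same two ring bonds are lost: C6-O8 breaks and S7-C2 breaks. No new bond joins atoms that were unbonded in the reactant. One product is carbon dioxide, made up of C2, O8 and the exocyclic oxygen, with C2-O8 drawn as a double bond. The other product is a nitrile sulfide, a chain of C6, N3 and S7, drawn with a triple bond at C6-N3, a positive formal charge on N3 and a negative one on S7. The one group that differs stands on C6, an atom of the breaking bond C6-O8, and it stays there in the nitrile sulfide. In the 2-chlorophenyl member it is a benzene ring joined to C6, with chlorine on the ring carbon next to the point of attachment. In the methoxymethyl member it is a methylene carbon joined to C6 and bearing a methoxy group.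

The zero of both barriers is the reactant at its lowest located minimum; electronic energy and the level B3LYP-D3(BJ)/def2-SVP hold for every barrier here; each structure is the one optimised in the gas phase, and the solvent model is laid on it by a single point; which barrier is the lower is said only for gaps over 1.0 kcal/mol. For the 2-chlorophenyl member the barrier in the gas phase is 31.0 kcal/mol, for the methoxymethyl member it is 34.5 kcal/mol: the two lie 3.5 kcal/mol apart, and the 2-chlorophenyl member has the lower barrier. In a conductor-like polarizable continuum model of toluene one finds a barrier of 30.8 kcal/mol for the 2-chlorophenyl member and of 33.9 kcal/mol for the methoxymethyl member: the 2-chlorophenyl member has the lower one, by 3.1 kcal/mol. Set against the gas phase, the conductor-like model of toluene moves the 2-chlorophenyl member's barrier by -0.2 kcal/mol and the methoxymethyl member's by -0.6 kcal/mol; the gap between the two, counted as the methoxymethyl member's barrier less the 2-chlorophenyl member's, changes from +3.5 kcal/mol to +3.1 kcal/mol, by 0.4 kcal/mol. For the 189 pairs counted in this class, which 157 reactions make up, the sizes of the moves have these medians: 0.5 kcal/mol for a barrier, 0.3 kcal/mol for a gap; for eight of ten gaps the move is 0.6 kcal/mol or less; of the 73 pairs whose gap is called in the gas phase, the order is kept in the conductor-like model of toluene by 63, turned round by none and too close to call for 10; this pair is among those counted. Should a further pair of this class come up, the gap in the gas phase stands for the gap in the conductor-like model of toluene, give or take 0.6 kcal/mol in eight cases of ten; the barriers themselves move somewhat further: 0.5 kcal/mol in the median against 0.3 kcal/mol, less than twice as far; the 0.6 kcal/mol comes from the spread of the gaps' moves and holds nothing of the error of the continuum model. The gap of this pair moves by 0.4 kcal/mol, which lies within the 0.6 kcal/mol of eight in ten; the pair's order holds: the 2-chlorophenyl member has the lower barrier in the gas phase and in the conductor-like model of toluene.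

How often such an estimate holds was counted on some computed cases of the class; for further cases it may hold less often.

B3LYP-D3(BJ)/def2-SVP puts the gas-phase barriers too low: on the same geometries ωB97M-V/def2-TZVP gives 38.3 kcal/mol for the 2-chlorophenyl member and 41.9 kcal/mol for the methoxymethyl member.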